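`CCC(=O)[C@H:4]1[C:1](=O)[O:8][C:5]1=C(C)C`

You have four bonds to follow in this step, C4-C5, C1-O8, C4-C1 and O8-C5, so keep those labels in view as you read the reaction: `CCC(=O)[C@H:4]1[C:1](=O)[O:8][C:5]1=C(C)C>>CCC(=O)[CH:4]=[C:1]=O.CC(C)=[C:5]=[O:8]`. The step drawn here, read from left to right, is a [2+2] cycloreversion of a 4-alkylidene beta-lactone to two ketenes.

What is the reactant? It is a four-membered ring of C4, C1, O8 and C5, with one ring oxygen and three ring carbons. C1 is the lactone carbonyl carbon: it holds its exocyclic oxygen by a double bond and is joined to the ring oxygen O8 by a single bond. C5 is the other neighbour of O8, and it carries the alkylidene group, a double bond out of the ring to a carbon with two methyl groups. C4 stands between C1 and C5; it bears one hydrogen and a propanoyl group, and it is the one stereocentre as drawn.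

Which bonds go? C4-C5 breaks and C1-O8 breaks. These two bonds share no atom, and the ring comes apart into two fragments of two ring atoms each. And the two ring bonds that remain? C4-C1 rises to a double bond, and O8-C5 rises to a double bond.

What comes out? One product is `CCC(=O)[CH:4]=[C:1]=O`, in which the new double bond links C1, still bearing its carbonyl oxygen, to C4, still bearing its hydrogen and propanoyl group. The other is `CC(C)=[C:5]=[O:8]`, in which C5 now bears a double bond to O8 beside its double bond to the dimethyl carbon.

On geometries from B3LYP-D3(BJ)/def2-SVP throughout: electronic energies in the gas phase, with barriers from the reactant at its lowest located minimum. This step's barrier is 48.9 kcal/mol at B3LYP-D3(BJ)/def2-SVP and 45.6 kcal/mol at B3LYP-D3(BJ)/def2-TZVP: it moves by -3.3 kcal/mol. Eight of ten of the 42 steps of its class computed alike show a move between -4.5 kcal/mol and -3.4 kcal/mol, with a median of -4.1 kcal/mol: this step lies over the upper end of that span. The barrier at B3LYP-D3(BJ)/def2-SVP with the class's median added came within 0.7 kcal/mol of the barrier at B3LYP-D3(BJ)/def2-TZVP in eight of ten or more of these steps: allow for as much on a next step of the class. For this step the sum is 44.8 kcal/mol and the barrier at B3LYP-D3(BJ)/def2-TZVP 45.6 kcal/mol: 0.8 kcal/mol apart, outside the allowance; taken as it is, the barrier at B3LYP-D3(BJ)/def2-SVP misses that at B3LYP-D3(BJ)/def2-TZVP by 3.3 kcal/mol; this step is itself among the 42 steps counted. With the geometries unchanged, a better level, ωB97M-V/def2-TZVP, gives this step a barrier of 53.2 kcal/mol.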